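Both molecules carry a methyl group on a carbonyl carbon, and the reacting atoms lie at those two carbonyl groups and at the ketene end of one partner: `C[C:1](=[O:9])[CH:3]=[C:6]=[O:7].COC(OC)[C:2](C)=[O:8]>>COC(OC)[C@:2]1(C)[O:9][C:1](C)=[CH:3][C:6](=[O:7])[O:8]1`. As drawn, from left to right, this step is a [4+2] cycloaddition of an alpha-oxoketene with a carbonyl compound to a 1,3-dioxin-4-one.

What stands at the reacting atoms of the oxoketene? C1 carries a methyl group and a double bond to O9, and a single bond links it to C3. C3 bears one hydrogen and has a double bond to the ketene carbon C6. C6 has a double bond to O7 and no other substituent.

What stands at the reacting atoms of the ketone? C2 is the carbonyl carbon, with a double bond to O8. Its two carbon neighbours are a methyl group and a carbon that holds two methoxy groups and one hydrogen.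

Which bonds join the two molecules? Two bonds form: O9-C2 links the acetyl oxygen of the oxoketene to the ketone carbon, and C6-O8 links the ketene carbon to the ketone oxygen.

Which bonds within each molecule change as drawn? O9-C1 drops to a single bond. C3-C6 drops to a single bond. C2-O8 drops to a single bond. C1-C3 rises to a double bond.

What is new in the product? A six-membered ring of C2, O9, C1, C3, C6 and O8 is new. C2 now bears four single bonds, to O9, O8, its methyl group and the carbon with the two methoxy groups, and it is a stereocentre as drawn. C6 is now a ring carbonyl carbon, with O7 outside the ring.

Geometries from B3LYP-D3(BJ)/def2-SVP; on them electronic energies in the gas phase, barriers from the complex of the two partners. The two molecules first bind to a complex that lies 7.4 kcal/mol below them at M06-2X/def2-TZVP; from the separated molecules the saddle point stands at 5.1 kcal/mol: the barriers here count from the complex, where the climb starts.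

At M06-2X/def2-TZVP this step's barrier is 12.5 kcal/mol, at ωB97M-V/def2-TZVP 11.0 kcal/mol: a move by -1.5 kcal/mol. Over 248 steps of the class, computed alike, that change has a median of -1.1 kcal/mol; its middle eight tenths run from -1.5 kcal/mol to -0.7 kcal/mol: this step lies at the lower edge of that span. Add the class's median to a barrier at M06-2X/def2-TZVP: in eight of ten or more of these steps the sum lay within 0.4 kcal/mol of the barrier at ωB97M-V/def2-TZVP; on a next step of the class allow for as much. For this step too the sum came within the allowance: 11.4 kcal/mol, 0.4 kcal/mol from its barrier at ωB97M-V/def2-TZVP; with nothing added the two barriers lie 1.5 kcal/mol apart; this step is one of the 248 steps counted.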